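Study notes on one pair of reactions. The 2-furyl member: `CC(C)/[CH:5]=[S+:8]/[O-:9].c1coc([CH:1]=[CH2:6])c1>>CC(C)[C@@H:5]1[S:8][O:9][C@H:1](c2ccco2)[CH2:6]1`. The 2-fluorophenyl member: `CC(C)/[CH:5]=[S+:8]/[O-:9].Fc1ccccc1[CH:1]=[CH2:6]>>CC(C)[C@@H:5]1[S:8][O:9][C@H:1](c2ccccc2F)[CH2:6]1`.

The two reactions shown share their class: either one, taken from left to right as drawn, is a 1,3-dipolar cycloaddition of a sulfine (a thiocarbonyl oxide) to an alkene.

One change separates the two: the group on C1 is 2-furyl in the 2-furyl member and 2-fluorophenyl in the 2-fluorophenyl member. The left-hand side of each member has two molecules. In the sulfine, C5 carries an isopropyl group and a double bond to S8, and S8 carries O9, with a formal plus charge on S8 and a formal minus charge on O9. In the alkene, C1 is double-bonded to the methylene carbon C6. The right-hand side of each member is one molecule with no formal charges, built around a ring of five atoms: C5, S8, O9, C1 and C6, in that order around the ring. Two bonds are new on the right: C5-C6 forms and O9-C1 forms. No bond drawn on the left is gone outright. C5-S8 drops to a single bond, and C6-C1 drops to a single bond. The varied group sits directly on C1, an atom whose bonds change. On the left, C1 is an alkene carbon; on the right, it is the ring carbon bonded to O9 and C6. Inside the groups, the furan oxygen is bonded to the carbon attached to C1, while the fluorine sits on the neighbouring ring carbon of the carbon attached to C1.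

For both members the reaction energy is taken between the separate, relaxed molecules of the two sides, right-hand side less left-hand side; the reaction energies compared are electronic ones, from the single level B3LYP-D3(BJ)/def2-SVP; lower means more negative or less positive, and a lower member is named only where the two differ by more than 1.0 kcal/mol; the structures of reactants and products were optimised once, in the gas phase, and both media use them.

For the reaction energy in the gas phase the calculation returns -39.5 kcal/mol for the 2-furyl member and -44.4 kcal/mol for the 2-fluorophenyl member, so that the 2-fluorophenyl member lies 4.9 kcal/mol lower.

In a conductor-like polarizable continuum model of acetonitrile the reaction energy of the 2-furyl member is -36.0 kcal/mol and that of the 2-fluorophenyl member -40.1 kcal/mol, so that the 2-fluorophenyl member lies 4.1 kcal/mol lower.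

The 2-fluorophenyl member's reaction energy less the 2-furyl member's equals the energy of an exchange on paper, in which the 2-fluorophenyl member's reaction runs forwards and the 2-furyl member's backwards.

Between the gas phase and the conductor-like model of acetonitrile the shifts in reaction energy are +3.5 kcal/mol for the 2-furyl member, +4.3 kcal/mol for the 2-fluorophenyl member; the difference was -4.9 kcal/mol and becomes -4.1 kcal/mol: a change of 0.8 kcal/mol.

In this class, where 480 pairs of 376 reactions are counted, by size, reaction energies shift by 3.4 kcal/mol in the median and differences change by 0.6 kcal/mol; eight in ten differences change by no more than 1.1 kcal/mol; a lower member can be named in the gas phase in 374 pairs: in the conductor-like model of acetonitrile the same member is lower in 338, the other in none, and the call is too close in 36; that count includes this pair.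

Looking ahead to the next pair of this class, no correction is applied: the difference in the gas phase is taken over in the conductor-like model of acetonitrile, and eight times out of ten that misses by 1.1 kcal/mol or less; the lower member stays the lower in 338 of 374 pairs that can be ranked; single reaction energies are shifted at least twice as much, 3.4 kcal/mol against 0.6 kcal/mol in the median; the counts compare one setting with the other and give no verdict on the continuum model.

Held against that rule, this pair's difference changes by 0.8 kcal/mol, within the rule's 1.1 kcal/mol; the 2-fluorophenyl member stays the lower member, in the gas phase and in the conductor-like model of acetonitrile.

How often such an estimate holds was counted on some computed cases of the class; for further cases it may hold less often.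

The def2-SVP basis is too small for the bonds of oxidised sulfur. On the same geometries the more reliable ωB97M-V/def2-TZVP gives gas-phase reaction energies of -32.8 kcal/mol for the 2-furyl member and -36.7 kcal/mol for the 2-fluorophenyl member.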